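`O=[C:2]=[CH:9]Cl.CC(C)(C)OC[CH:8]=[O:4]`

Let us start at the board with what the drawing gives us. On one side stands a small cumulated molecule: C2 carries a doubly bound oxygen and is doubly bound to C9, and C9 carries a chlorine and a hydrogen. Beside it stands an aldehyde: C8 is doubly bound to O4 and carries a hydrogen and a methylene group, and that methylene leads through an ether oxygen to a tert-butyl group. The chlorine sits directly on one reacting carbon, and the ether oxygen sits on the methylene next to the other. We write the whole step on the board as `O=[C:2]=[CH:9]Cl.CC(C)(C)OC[CH:8]=[O:4]>>CC(C)(C)OC[C@H:8]1[C@H:9](Cl)[C:2](=O)[O:4]1`.

C9-C8 is a new bond, and so is C2-O4. C9-C2 drops to a single bond, and C8-O4 drops to a single bond. Two bonds form, and the product is drawn with a four-membered ring of three carbons and one oxygen. The step drawn here, read from left to right, is a [2+2] cycloaddition of a ketene with a carbonyl compound to a beta-lactone.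

Now our questions. How high is the barrier? And when we say "the barrier", which number do we mean, given that one saddle point can carry several? If we keep the structures and change the method, where does the number go? And what does a surrounding continuum do to it?

We need an energy now, and we fix the convention: unless something else is named, an energy here is an electronic energy at ωB97M-V/def2-TZVP on geometries from B3LYP-D3(BJ)/def2-SVP in the gas phase, and a barrier is counted from the separated molecules. For our saddle point, the calculation gives a barrier of 16.2 kcal/mol in electronic energy above the separated molecules at ωB97M-V/def2-TZVP//B3LYP-D3(BJ)/def2-SVP in the gas phase.

Now we hold the structures still and change only the method behind the energy. Keeping the structures of the saddle point and of the minima on both sides as B3LYP-D3(BJ)/def2-SVP gave them, the barrier in electronic energy above the separated molecules in the gas phase is 11.6 kcal/mol at B3LYP-D3(BJ)/def2-SVP, 14.9 kcal/mol at M06-2X/6-31G(d), 9.6 kcal/mol at PBE0-D3(BJ)/def2-SVP and 16.2 kcal/mol at ωB97M-V/def2-TZVP. Four entries stand side by side on the board, and we take the method that produced the geometries as our reference column. Against that column, in electronic energy in the gas phase, the change from B3LYP-D3(BJ)/def2-SVP to M06-2X/6-31G(d)//B3LYP-D3(BJ)/def2-SVP raises the barrier, counted from the separated molecules, by 3.3 kcal/mol. Beside that entry we write the next one: in electronic energy in the gas phase, the change from B3LYP-D3(BJ)/def2-SVP to PBE0-D3(BJ)/def2-SVP//B3LYP-D3(BJ)/def2-SVP lowers the barrier, counted from the separated molecules, by 2.0 kcal/mol.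

Last, we stay with the reference column and surround the molecules with a continuum, taking two solvents and two models of each. For the opening case, going from the gas phase to a conductor-like polarizable continuum model of acetonitrile at B3LYP-D3(BJ)/def2-SVP, in electronic energy, moves the barrier, counted from the separated molecules, by 0.2 kcal/mol, which counts as about the same. With the second model, going from the gas phase to the SMD (solvation model based on density) continuum model of acetonitrile at B3LYP-D3(BJ)/def2-SVP, in electronic energy, lowers the barrier, counted from the separated molecules, by 1.1 kcal/mol. We turn to the other solvent, where going from the gas phase to a conductor-like polarizable continuum model of toluene at B3LYP-D3(BJ)/def2-SVP, in electronic energy, moves the barrier, counted from the separated molecules, by 0.0 kcal/mol, which counts as about the same. With its second model, going from the gas phase to the SMD (solvation model based on density) continuum model of toluene at B3LYP-D3(BJ)/def2-SVP, in electronic energy, moves the barrier, counted from the separated molecules, by 0.1 kcal/mol, which counts as about the same.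

Where does the step lead? The step ends with a -27.7 kcal/mol reaction energy in electronic energy between the minima at the two ends of the path at B3LYP-D3(BJ)/def2-SVP in the gas phase. The same path shows a -30.5 kcal/mol reaction energy in electronic energy between the minima at the two ends of the path at ωB97M-V/def2-TZVP//B3LYP-D3(BJ)/def2-SVP in the gas phase.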